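`COC(=O)[C:2]1=[C:8](C(=O)N(C)C)[N:10](C)[C:9](=[O:1])[C:4]1=[O:3]`

At the reactant end of the path the five-membered ring is whole: C2, C8, N10, C9 and C4 in sequence around it. C2 and C8 share the ring's carbon-carbon double bond; C2 carries the ester group, C8 the dimethylamide group and N10 a methyl group. C9 and C4 are adjacent ring carbonyl carbons, with O1 double-bonded to C9 and O3 double-bonded to C4. The reaction as drawn is `COC(=O)[C:2]1=[C:8](C(=O)N(C)C)[N:10](C)[C:9](=[O:1])[C:4]1=[O:3]>>COC(=O)[C:2](/[C:8](C(=O)N(C)C)=[N:10]/C)=[C:4]=[O:3].[C-:9]#[O+:1]`. The step drawn here, read from left to right, is a loss of carbon monoxide from a pyrrole-2,3-dione to an imidoylketene.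

Both ring bonds of C9 are lost, N10-C9 and C9-C4, so the ring opens and C9 departs with O1 as carbon monoxide. The other fragment is an open chain that runs from N10 through C8 and C2 to C4 and O3. Along this chain the drawn bonds shift: N10-C8 rises to a double bond, C2-C8 drops to a single bond and C4-C2 rises to a double bond, which leaves C4 doubly bonded on both sides, to C2 and to O3; in the departing carbon monoxide, C9-O1 rises to a triple bond. The ester group on C2, the dimethylamide group on C8 and the methyl group on N10 stand on both sides of the arrow.

Two conventions apply from here on. Unless something else is named, an energy here is an electronic energy at B3LYP-D3(BJ)/def2-SVP in the gas phase, and a barrier is counted from the minimum at the reactant end of the path. Likewise, the charges are IAO charges and the bond orders are of Wiberg's kind, in the IAO basis.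

The atom to watch is C9, held by N10 on one side and by C4 on the other. How long are N10-C9 and C9-C4 on the climb? In the calculation, 24% into the stretch of the path in which the bonds change, the electronic energy at B3LYP-D3(BJ)/def2-SVP in the gas phase stands at 29.5 kcal/mol above the minimum at the reactant end of the path; N10-C9 is 1.67 Å long (bond order 0.76), C9-C4 is 1.94 Å long (0.61). Where does the transition state lie on this stretch? The transition state lies at 54% of the stretch of the path in which the bonds change. How high does it stand? The climb comes out as a barrier of 44.0 kcal/mol in electronic energy above the minimum at the reactant end of the path at B3LYP-D3(BJ)/def2-SVP in the gas phase. Beside this stands a barrier of 40.6 kcal/mol in electronic energy above the minimum at the reactant end of the path at ωB97M-V/def2-TZVP//B3LYP-D3(BJ)/def2-SVP in the gas phase. How far have the bond changes come there? Judged by how far the bond changes have come at the transition state, 74% on average (under 40% early, over 60% late), the transition state is late; the per cent of the stretch says where it lies on the way, which is another measure. The path runs in one stage.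

N10-C9 and C9-C4 are the bonds to read once more. On the computed path, 76% into the stretch of the path in which the bonds change, the electronic energy at B3LYP-D3(BJ)/def2-SVP in the gas phase stands at 42.1 kcal/mol above the minimum at the reactant end of the path; N10-C9 is 2.35 Å long (bond order 0.16), C9-C4 is 2.61 Å long (0.07). The point at 76% of that stretch is not the path's end: its energy stands 7.7 kcal/mol above the minimum at the product end of the path. The step has a reaction energy in electronic energy between the minima at the two ends of the path at B3LYP-D3(BJ)/def2-SVP in the gas phase that comes to 34.4 kcal/mol. With the geometries unchanged, a better level, ωB97M-V/def2-TZVP, gives this step a reaction energy of +24.9 kcal/mol.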